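Bonds to make and break in `C/[CH:2]=[CH:9]/[CH2:7][O:8]/[CH:6]=[CH:3]/C#N>>C[C@@H:2]([CH:9]=[CH2:7])[C@@H:3](C#N)[CH:6]=[O:8]`: C3-C2 forms, O8-C7 breaks. Everything else is bookkeeping around those two.

Reading the left side: one open molecule with a chain of six atoms, C2, C9, C7, O8, C6, C3. C2 carries the methyl group and is double-bonded to C9. C7 is a methylene joined to O8. O8 is joined to C6, which is double-bonded to C3, and C3 carries the cyano group. So the reactant is an allyl vinyl ether with both double bonds drawn trans, and the two carbons that have to meet, C2 and C3, are the two ends of the chain. One molecule goes in and one comes out, with the same atoms and no formal charges on either side. The connectivity change is that of a Claisen rearrangement.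

Now push the electrons round the chain. C3-C2 forms. C9-C2 drops to a single bond. C7-C9 rises to a double bond. O8-C7 breaks. C6-O8 rises to a double bond. C3-C6 drops to a single bond. All of this belongs to the same step.

Count the double bonds on each side, leaving out the cyano group, which is carried along untouched: two on the left, two on the right. On the right, one is the new aldehyde group, C6 with O8, and the other is the new vinyl group, C9 with C7. O8 starts as the bridge between two carbons and ends bonded to C6 alone. C7 starts joined to O8 and ends as the methylene end of the vinyl group.

C2 now holds the methyl group, the vinyl group, C3 and a hydrogen. C3 holds the cyano group, the aldehyde group, C2 and a hydrogen. The product therefore carries two neighbouring stereocentres, each drawn with a defined configuration.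

At the saddle point the reacting atoms form a ring of six atoms, in a chair. How high does that saddle point stand?

Each number in a solvent rests on single points at the gas-phase geometries, in electronic energy at B3LYP-D3(BJ)/def2-SVP, and is set against the gas phase; the barrier is counted from the minimum at the reactant end of the path; up to 0.5 kcal/mol counts as about the same. The calculation finds a barrier of 25.3 kcal/mol in the gas phase. In acetonitrile the conductor-like model lowers the barrier by 0.7 kcal/mol and SMD lowers it by 0.1 kcal/mol: the second counts as about the same as in the gas phase. In toluene the conductor-like model lowers the barrier by 0.4 kcal/mol and SMD raises it by 0.4 kcal/mol: both count as about the same as in the gas phase. In the conductor-like model the barrier comes out about the same in acetonitrile and in toluene: 0.3 kcal/mol apart. Charges are IAO charges. The labelled atoms are C2, C9 and C7 of the allyl part, O8, and C6 and C3 of the vinyl part; at them C3-C2 forms, O8-C7 breaks, C6-O8 rises to a double bond, C7-C9 rises to a double bond, C3-C6 drops to a single bond and C9-C2 drops to a single bond. The labelled atoms bear 0.18 e more charge, whatever its sign, at the transition state than at the reactant end of the path. Take 100 steps computed alike whose labelled atoms bear over 0.10 e more charge, signs aside, at the transition state: acetonitrile in the conductor-like model lowers the barrier in 71 of them, leaves it about the same in 20 and raises it in 9; this step is among the 71 with the lower barrier; in SMD acetonitrile leaves this step's barrier about the same.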